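The reactant `C/[CH:4]=[CH:9]/[CH2:7][O:2]/[CH:8]=[CH:1]\C1CCC1` is an allyl vinyl ether. O2 links the methylene carbon C7 to the vinylic carbon C8. C4, at the outer end of the allyl part, carries a methyl group, and C1, at the outer end of the vinyl part, carries a cyclobutyl ring of four carbon atoms. On the way to the aldehyde `C[C@H:4]([CH:9]=[CH2:7])[C@H:1](C1CCC1)[CH:8]=[O:2]`, C1-C4 forms and O2-C7 breaks. C8-O2 rises to a double bond, as does C7-C9, while C1-C8 drops to a single bond and C9-C4 drops to a single bond. At the transition state the reacting atoms form a ring of six atoms in a boat shape.

The forecaster reasoned that the two alkyl groups at the termini should change the barrier only weakly against the unsubstituted parent. It thought that the cyclobutyl ring would stay a spectator in the energetics. The forecaster expected the boat shape to bring the two substituents into contact, and it reasoned that this should place the barrier somewhat above that of a chair. For the reaction energy, the forecaster argued that trading a carbon-oxygen single bond and a carbon-carbon double bond for a carbon-carbon single bond and a stronger carbon-oxygen double bond should make the step clearly exothermic. It thought that the lost conjugation of the enol ether would temper this only slightly.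

A barrier needs a convention: energies are given in electronic energy at ωB97M-V/def2-TZVP//B3LYP-D3(BJ)/def2-SVP in the gas phase, unless something else is named, and a barrier is counted from the reactant at its lowest located minimum. For this rearrangement the calculation gives a 35.8 kcal/mol barrier in electronic energy above the reactant at its lowest located minimum at ωB97M-V/def2-TZVP//B3LYP-D3(BJ)/def2-SVP in the gas phase. On the height of the saddle point, the blind forecast of 32.0 kcal/mol for the barrier in electronic energy above the reactant at its lowest located minimum at ωB97M-V/def2-TZVP//B3LYP-D3(BJ)/def2-SVP in the gas phase was 3.8 kcal/mol too low. The balance between the two sides comes out as a reaction energy of -16.1 kcal/mol in electronic energy between the separate, relaxed molecules of the two sides at ωB97M-V/def2-TZVP//B3LYP-D3(BJ)/def2-SVP in the gas phase. The blind forecast of -18.0 kcal/mol for the reaction energy in electronic energy between the separate, relaxed molecules of the two sides at ωB97M-V/def2-TZVP//B3LYP-D3(BJ)/def2-SVP in the gas phase was 1.9 kcal/mol too low, which counts as a hit.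

The starting point of the count is the next thing to vary. Following the path back from the saddle point leads to a 35.8 kcal/mol barrier in electronic energy above the minimum at the reactant end of the path at ωB97M-V/def2-TZVP//B3LYP-D3(BJ)/def2-SVP in the gas phase.

The level of theory remains. Keeping the structures of the saddle point and of the minima on both sides as B3LYP-D3(BJ)/def2-SVP gave them, the barrier in electronic energy above the reactant at its lowest located minimum in the gas phase is 29.1 kcal/mol at B3LYP-D3(BJ)/def2-SVP, 37.1 kcal/mol at M06-2X/6-31G(d), 31.9 kcal/mol at PBE0-D3(BJ)/def2-TZVP, 34.0 kcal/mol at ωB97X-D/6-311+G(d,p) and 35.8 kcal/mol at ωB97M-V/def2-TZVP. Set against the geometry's own level, in electronic energy in the gas phase, the change from B3LYP-D3(BJ)/def2-SVP to PBE0-D3(BJ)/def2-TZVP//B3LYP-D3(BJ)/def2-SVP raises the barrier, counted from the reactant at its lowest located minimum, by 2.8 kcal/mol. For the next functional, in electronic energy in the gas phase, the change from B3LYP-D3(BJ)/def2-SVP to ωB97X-D/6-311+G(d,p)//B3LYP-D3(BJ)/def2-SVP raises the barrier, counted from the reactant at its lowest located minimum, by 4.9 kcal/mol. Finally, in electronic energy in the gas phase, the change from B3LYP-D3(BJ)/def2-SVP to M06-2X/6-31G(d)//B3LYP-D3(BJ)/def2-SVP raises the barrier, counted from the reactant at its lowest located minimum, by 7.9 kcal/mol.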